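What can the drawings tell before any energy is named? The nitro member reacts as `O=[N+]([O-])/[CH:9]=[CH:5]/[CH:8]=[CH2:1].[CH2:3]=[CH2:4]>>O=[N+]([O-])[C@@H:9]1[CH:5]=[CH:8][CH2:1][CH2:3][CH2:4]1`. Here the nitro group sits on C9, and C9 gains a bond to C4. At the other end of the diene, C1 gains a bond to C3, and a ring of six atoms closes in the product. In the same step C8-C5 rises to a double bond, while C1-C8, C5-C9 and C3-C4 drop to single bonds. The trifluoromethyl member reacts as `FC(F)(F)/[CH:9]=[CH:5]/[CH:8]=[CH2:1].[CH2:3]=[CH2:4]>>FC(F)(F)[C@H:9]1[CH:5]=[CH:8][CH2:1][CH2:3][CH2:4]1`. The one change is the group on C9, an atom that gains a bond, and ethylene, `C=C`, is the same partner in both.

What might that change do to the barrier? The forecaster reasoned that the planar nitro group would conjugate directly with the diene and strongly lower its empty orbital. The forecaster thought that the trifluoromethyl group would withdraw mostly through the bonds and lower both frontier orbitals only moderately. The forecaster concluded that the nitro member would have the lower barrier, and it guessed a size for the gap.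

What has to be known now is the height of each barrier. Barriers are counted from the separated molecules; unless something else is named they are given in electronic energy, in the gas phase, at ωB97M-V/def2-TZVP//B3LYP-D3(BJ)/def2-SVP. The blind forecast that the nitro member would have the lower barrier holds: the barrier in electronic energy above the separated molecules at ωB97M-V/def2-TZVP//B3LYP-D3(BJ)/def2-SVP in the gas phase for the nitro member, 19.4 kcal/mol, is lower than that for the trifluoromethyl member, 20.8 kcal/mol. How wide is the gap between the two members? The barrier in electronic energy above the separated molecules at ωB97M-V/def2-TZVP//B3LYP-D3(BJ)/def2-SVP in the gas phase of the nitro member lies 1.4 kcal/mol below that of the trifluoromethyl member. The blind forecast of 2.5 kcal/mol for the gap by which the nitro member would lie below the other, both barriers taken in electronic energy above the separated molecules at ωB97M-V/def2-TZVP//B3LYP-D3(BJ)/def2-SVP in the gas phase, came out 1.1 kcal/mol too large, which counts as a hit.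

What do the two transition states look like? The charges are IAO charges and the bond orders are of Wiberg's kind, in the IAO basis, at B3LYP-D3(BJ)/def2-SVP. The bond to ask about is C9-C4, on the atom that carries the group, and beside it C1-C3. How do these two bonds stand in the nitro member? At the transition state of the nitro member, C1-C3 and C9-C4 are about equally far along. And with the other group on C9? C1-C3 and C9-C4 are about equally far along at the transition state of the trifluoromethyl member. Where on the path do these structures lie? The transition state is early in both members. What can be set side by side across the pair? The two members are about the same in the mean share of their change in bond order that the two forming bonds have made, the charge on C1, the charge on C3, the charge on C4 and the synchronicity, all at the transition state.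

Which atom remains to be asked about? The one carrying the group, C9. The charge on C9 at the transition state of the nitro member, -0.09 e, is more positive than that at the transition state of the trifluoromethyl member, -0.18 e.

Where does the step end? The reaction energy in electronic energy between the separate, relaxed molecules of the two sides at ωB97M-V/def2-TZVP//B3LYP-D3(BJ)/def2-SVP in the gas phase for the trifluoromethyl member, -50.1 kcal/mol, and that for the nitro member, -49.1 kcal/mol, are about the same.

One check on the method remains. The nitro member has a 13.2 kcal/mol barrier in electronic energy above the separated molecules at B3LYP-D3(BJ)/def2-SVP in the gas phase for the nitro member. The trifluoromethyl member comes to a 14.2 kcal/mol barrier in electronic energy above the separated molecules at B3LYP-D3(BJ)/def2-SVP in the gas phase for the trifluoromethyl member.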